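The forecaster thought first of the ring and of what might leave it. I start in the same place. I write the step down as drawn: `CC(C)[C:5]1=[C:2](C)[CH2:7][O:6][C:8](=O)[CH2:3]1>>CC(C)[C:5]([C:2](C)=[CH2:7])=[CH2:3].O=[C:8]=[O:6]`. As drawn, from left to right, this step is a retro-hetero-Diels-Alder loss of carbon dioxide from a 3,6-dihydro-2-pyranone to a diene.

Now I read the structures. The reactant holds a six-membered ring. I walk round it atom by atom. C5 carries the isopropyl group. C2 carries the methyl group. C5 and C2 share the ring double bond. C2 is bonded to C7, a methylene carbon. C7 is bonded to the ring oxygen O6. O6 is bonded to C8, the carbonyl carbon. C8 is bonded to C3, another methylene carbon. C3 is bonded back to C5, and the walk is complete.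

That walk gives me the list of changes. Two bonds break: C3-C8 and C7-O6. C3-C5 rises to a double bond. C2-C7 rises to a double bond. C5-C2 drops to a single bond. O6-C8 gains double-bond character. The carbonyl oxygen stays on C8, so C8 leaves with both oxygens as carbon dioxide. C3, C5, C2 and C7 stay joined as a diene that keeps both alkyl groups. Every atom of the reactant reappears on the right. Nothing carries a formal charge on either side. I commit to this list.

Three questions now stand: how high the climb is, how long the two breaking bonds are at the top, and where the top lies on the path.

What would somebody expect from the structures alone? The forecaster reasoned that both bonds should break in one move. It pictured them stretched at the saddle point and still partly bonded. It argued that the fragmentation should be electronically costly. It reasoned that losing two sigma bonds should outweigh the gain of one extra pi bond and the stable cumulene. It expected the methyl group on C2 and the isopropyl group on C5 to ease the barrier slightly. It judged the carbon-oxygen bond to be the polar and weaker one. It expected C7-O6 to stretch less in absolute terms than C3-C8. It reasoned that a step close to thermoneutral with a costly climb should put the transition state roughly midway.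

Now I leave that reasoning and go to the calculation. Unless something else is named, an energy here is an electronic energy at B3LYP-D3(BJ)/def2-TZVP on geometries from B3LYP-D3(BJ)/def2-SVP in the gas phase, and a barrier is counted from the reactant at its lowest located minimum. I take the balance of the step to begin with, and the calculation finds a reaction energy of -0.5 kcal/mol in electronic energy between the separate, relaxed molecules of the two sides at B3LYP-D3(BJ)/def2-TZVP//B3LYP-D3(BJ)/def2-SVP in the gas phase. Then I take the climb. It comes out as a 35.8 kcal/mol barrier in electronic energy above the reactant at its lowest located minimum at B3LYP-D3(BJ)/def2-TZVP//B3LYP-D3(BJ)/def2-SVP in the gas phase. The blind forecast of 38.0 kcal/mol for the barrier in electronic energy above the reactant at its lowest located minimum at B3LYP-D3(BJ)/def2-TZVP//B3LYP-D3(BJ)/def2-SVP in the gas phase came out 2.2 kcal/mol too high.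

Next I go to the two ring bonds that break. The optimised structures have C3-C8 at 1.52 Å at the reactant end of the path and C3-C8 at 1.73 Å at the transition state. The forecast of 2.25 Å for C3-C8 came out 0.52 Å too long. On the carbon-oxygen side I see C7-O6 at 1.43 Å at the reactant end of the path and C7-O6 at 2.23 Å at the transition state. The forecast of 2.05 Å for C7-O6 came out 0.18 Å too short.

That settles the lengths. I commit to them and change my measure. Charges are IAO charges and bond orders are Wiberg bond orders in the IAO basis, at B3LYP-D3(BJ)/def2-SVP. The two breaking bonds show a C3-C8 bond order of 0.65 at the transition state and a C7-O6 bond order of 0.26. The carbon frame carries a C3-C5 bond order of 1.25, a C2-C7 bond order of 1.51 and a C5-C2 bond order of 1.34. The leaving unit holds an O6-C8 bond order of 1.51.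

How far has each breaking bond come? C3-C8 stands at 32% of its change in bond order. C7-O6 stands at 72% of its change in bond order. Along the path C3-C8 lags behind C7-O6. Along the path the bonds change in one stage. The measure of their balance is a synchronicity of 0.62 at the transition state.

One question remains: where on the path does the saddle point stand? The two breaking bonds have made 52% of their change in bond order on average at the transition state. The blind forecast that the transition state would be central holds: this is a central transition state. With the geometries unchanged, a better level, ωB97M-V/def2-TZVP, gives this step a barrier of 44.0 kcal/mol. ωB97M-V/def2-TZVP also gives this step a reaction energy of +4.1 kcal/mol, though there it is not clearly the better level. Whether the step is uphill or downhill therefore depends on the level.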